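`C1CC1[C:2]#[N+:4][O-:5].C[C:3](C)=[CH2:8]`

Let us draw the ring in which the bonds change: at the saddle point the reacting atoms C2, N4, O5, C3 and C8 form a ring of five atoms. Three of them come from `C1CC1[C:2]#[N+:4][O-:5]`, where C2 carries the cyclopropyl group and is triply bonded to N4, which bears the positive formal charge, while O5 bears the negative one. The other two come from `C[C:3](C)=[CH2:8]`, where C3 holds both methyl groups and C8 is the methylene end.

We follow the arrows round the board. C2-C8 forms, and O5-C3 forms, so the oxygen ends up on the carbon with the two methyl groups and the methylene carbon ends up next to the cyclopropyl-bearing carbon. C2-N4 drops to a double bond, and C8-C3 drops to a single bond. What we get is `C[C:3]1(C)[O:5][N:4]=[C:2](C2CC2)[CH2:8]1`, with both formal charges gone.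

All the structures we talk about, the saddle point and the minima on either side of it, were optimised at B3LYP-D3(BJ)/def2-SVP in the gas phase. The remaining levels are single points on those structures.

Now our questions. How high is the climb from the two free molecules to this saddle point? And how does the number differ once we hand the same structures to another level? Before any number goes on the board we fix the convention: energies are given in electronic energy at B3LYP-D3(BJ)/def2-SVP in the gas phase, unless something else is named, and a barrier is counted from the separated molecules.

At the level of the optimisation itself we write down a barrier of 8.5 kcal/mol in electronic energy above the separated molecules at B3LYP-D3(BJ)/def2-SVP in the gas phase. Next on the board comes a barrier of 11.2 kcal/mol in electronic energy above the separated molecules at PBE0-D3(BJ)/def2-TZVP//B3LYP-D3(BJ)/def2-SVP in the gas phase. The third entry is a barrier of 12.9 kcal/mol in electronic energy above the separated molecules at ωB97M-V/def2-TZVP//B3LYP-D3(BJ)/def2-SVP in the gas phase.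

What does the ring closure release? For the geometry's own level the calculation finds a reaction energy of -45.2 kcal/mol in electronic energy between the separate, relaxed molecules of the two sides at B3LYP-D3(BJ)/def2-SVP in the gas phase. The second level yields a reaction energy of -48.5 kcal/mol in electronic energy between the separate, relaxed molecules of the two sides at PBE0-D3(BJ)/def2-TZVP//B3LYP-D3(BJ)/def2-SVP in the gas phase. From the third we have a reaction energy of -51.8 kcal/mol in electronic energy between the separate, relaxed molecules of the two sides at ωB97M-V/def2-TZVP//B3LYP-D3(BJ)/def2-SVP in the gas phase.

We return to the barriers and take the shifts against the level of the optimisation, in the same order of levels. In electronic energy in the gas phase, the change from B3LYP-D3(BJ)/def2-SVP to PBE0-D3(BJ)/def2-TZVP//B3LYP-D3(BJ)/def2-SVP raises the barrier, counted from the separated molecules, by 2.7 kcal/mol. In electronic energy in the gas phase, the change from B3LYP-D3(BJ)/def2-SVP to ωB97M-V/def2-TZVP//B3LYP-D3(BJ)/def2-SVP raises the barrier, counted from the separated molecules, by 4.4 kcal/mol.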